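`NC(=O)O[CH:8]=[O:2].C=[CH2:9]`

Groups on the reacting atoms. C8 is a formyl carbon: it holds O2 through a double bond, carries one hydrogen, and is tied through an oxygen to a carbamoyloxy group. C9 is one of the two carbons of ethene, a methylene end, with H9 as one of its two hydrogens: `NC(=O)O[CH:8]=[O:2].C=[CH2:9]>>C=[CH:9][CH:8](OC(N)=O)[OH:2]`. A carbon-carbon bond forms, a hydrogen-oxygen bond forms, a carbon-hydrogen bond breaks and a carbon-oxygen double bond becomes a single bond: this pattern the step shares with the other members of its class, steps that start from two molecules, all from a public data set, all recomputed at one level. In the steps of one class the same bonds change and the same ones share an atom; the members have at most 10 non-hydrogen atoms. Now the named atoms, one change at a time. The oxygen on C8 links it to a second carbonyl carbon, which carries a double-bonded oxygen and an amino group. The partner is plain ethene, with hydrogens as its only substituents. C8-C9 forms, the new carbon-carbon bond between the formyl carbon and the methylene end. C9-H9 breaks and O2-H9 forms, a hydrogen handed from carbon to oxygen. C8-O2 drops to a single bond. At the saddle point C8, C9, H9 and O2 make up a ring of four atoms. New in the product: C8 is a saturated carbon with a hydroxyl group, O2 bearing the former H9, and a vinyl group attached through C9, beside its hydrogen and the carbamoyloxy oxygen. In this class two molecules meet at the saddle point; level, geometries and harmonic frequencies: B3LYP-D3(BJ)/def2-SVP, gas phase; both barriers count from the separated molecules. A barrier with zero-point energy is the electronic barrier plus the change in the energy that vibrations retain at absolute zero. A correction of -1.8 kcal/mol leads from this step's barrier of 73.0 kcal/mol in electronic energy to 71.2 kcal/mol with zero-point energy. The class is counted over 86 steps: their median correction is -2.0 kcal/mol, and four in five of them fall between -2.9 kcal/mol and -1.0 kcal/mol; the step told here lies inside that range. With 2.0 kcal/mol taken off, the electronic barrier met the barrier with zero-point energy within 1.0 kcal/mol in at least four of five counted steps; the same serves for a further step of the class. On this step the rule predicts 71.0 kcal/mol, the calculation finds 71.2 kcal/mol, 0.2 kcal/mol away, inside the margin.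

How often such an estimate holds was counted on some computed cases of the class; for further cases it may hold less often.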